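How high is the barrier of `C/[N:3]=[CH:9]\C.C=[CH:2][CH2:8][NH2:7]>>[NH:7]=[CH2:8].C=[CH:2][CH:9](C)[NH:3]C`, and what does its transition state look like?

The forecaster could see the structures, the bonds that change, the level and the medium, and it could see no number of the calculation. You can read the same drawing. Partner A is `C=[CH:2][CH2:8][NH2:7]`, which bears C2, H7, N7 and C8, and partner B is `C/[CH:9]=[N:3]\C`, which bears N3 and C9. On partner A, C8 carries the vinyl group through C2 and the amino group through N7, and H7 is bonded to N7. On partner B, N3 and C9 are joined by a double bond, and each carries a methyl group. The reacting atoms form a ring of six atoms: C2, C8, N7, H7, N3 and C9, then back to C2. C2-C9 and H7-N3 form, while C8-C2 and N7-H7 break. C8-N7 rises to a double bond and C9-N3 drops to a single bond. So the vinyl group moves from C8 to C9, and H7 moves from N7 to N3.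

Now the forecaster's reasoning. The forecaster reasoned that the step would have to cleave a full carbon-carbon sigma bond in the same stroke that makes one. It expected a vinyl carbon to be a poor migrating group, which is mistaken as a general rule: vinyl usually migrates more readily than a simple alkyl group. The forecaster thought the methyl groups on N3 and C9 should make C9 a somewhat weaker acceptor for the incoming vinyl carbon. It expected a barrier typical of an uncatalysed thermal sigma-bond metathesis through a pericyclic ring. The forecaster pictured the hydrogen roughly midway between N7 and N3. It expected a stretched N7-H7 and a partly made H7-N3. The forecaster concluded that balanced making and breaking of bonds should place the transition state centrally.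

Now turn to the calculation. The level is ωB97M-V/def2-TZVP//B3LYP-D3(BJ)/def2-SVP in the gas phase and the energies are given in electronic energy, unless something else is named; a barrier is counted from the separated molecules. For the exchange as a whole there is a 2.8 kcal/mol reaction energy in electronic energy between the separate, relaxed molecules of the two sides at ωB97M-V/def2-TZVP//B3LYP-D3(BJ)/def2-SVP in the gas phase. The frontier orbitals of the two molecules offer two pairings, and the gap from the HOMO of partner A to the LUMO of partner B at B3LYP-D3(BJ)/def2-SVP, 6.5 eV, and the gap from the HOMO of partner B to the LUMO of partner A at B3LYP-D3(BJ)/def2-SVP, 6.6 eV, are about the same.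

The climb itself splits into what each molecule pays to change shape and what the two get back from each other. The 70.8 kcal/mol of electronic energy to distort partner A, the 20.8 kcal/mol of electronic energy to distort partner B and the electronic interaction energy of -35.6 kcal/mol between them add up to the barrier of 56.0 kcal/mol in electronic energy above the separated molecules at B3LYP-D3(BJ)/def2-SVP in the gas phase. Of the two costs, the electronic distortion energy of partner B at B3LYP-D3(BJ)/def2-SVP in the gas phase, 20.8 kcal/mol, is smaller than that of partner A, 70.8 kcal/mol. The barrier that answers your question is a 69.1 kcal/mol barrier in electronic energy above the separated molecules at ωB97M-V/def2-TZVP//B3LYP-D3(BJ)/def2-SVP in the gas phase. The blind forecast of 38.0 kcal/mol for the barrier in electronic energy above the separated molecules at ωB97M-V/def2-TZVP//B3LYP-D3(BJ)/def2-SVP in the gas phase was 31.1 kcal/mol too low.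

Next, the hydrogen in flight. The optimised structure has N7-H7 at 1.40 Å at the transition state, coming from N7-H7 at 1.03 Å at the reactant end of the path. The blind forecast of 1.22 Å for N7-H7 at the transition state was 0.18 Å too short. On the other side of H7 stands H7-N3 at 1.17 Å, bound for H7-N3 at 1.02 Å at the product end of the path. The blind forecast of 1.30 Å for H7-N3 at the transition state was 0.13 Å too long. In the carbon frame the saddle point shows C2-C9 at 1.86 Å, bound for C2-C9 at 1.51 Å at the product end of the path. Beside it stands C8-C2 at 1.73 Å at the transition state, coming from C8-C2 at 1.51 Å at the reactant end of the path.

How far has each bond come by then? The bond orders are of Wiberg's kind, in the IAO basis and the charges are IAO charges, at B3LYP-D3(BJ)/def2-SVP. C2-C9 has made 58% of its change in bond order at the transition state, and C8-C2 has made 28% of its change in bond order. H7-N3 has made 64% of its change in bond order, and N7-H7 has made 65% of its change in bond order. The two bonds that carry the double-bond change show C8-N7 with a bond order of 1.28 and C9-N3 with a bond order of 1.30. On average the four forming and breaking bonds stand at 54% of their change in bond order, with a synchronicity of 0.84 at the transition state. The path has a single stage, and along the path C2-C9 changes before C8-C2. Along the path N7-H7 and H7-N3 change together. The blind forecast that the transition state would be central holds: the saddle point is central.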